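`Cl[C:2](/[CH:9]=[CH:5]\[CH:6]=[CH2:8])=[CH2:4]>>Cl[C:2]1=[CH:9][CH:5]=[CH:6][CH2:8][CH2:4]1`

`FC(F)(F)[C:2](/[CH:9]=[CH:5]\[CH:6]=[CH2:8])=[CH2:4]>>FC(F)(F)[C:2]1=[CH:9][CH:5]=[CH:6][CH2:8][CH2:4]1`

Read from left to right, both reactions drawn here are of one class: each is a 6 pi electrocyclic ring closure.

Both reactions share one carbon skeleton and one change of bonds. Each reactant is an open chain of six carbon atoms, running C4, C2, C9, C5, C6, C8, with the double bonds C2-C4, C5-C9 and C8-C6 joined through the single bonds C9-C2 and C6-C5. The two chain ends, C4 and C8, are methylene groups. The bond C8-C4 forms between these ends, so a ring closes, and no bond breaks. C2-C4 drops to a single bond, C5-C9 drops to a single bond, and C8-C6 drops to a single bond, while C9-C2 rises to a double bond and C6-C5 rises to a double bond. Each product is a cyclohexadiene with a six-membered carbon ring. One group differs between the two reactions, and it sits on C2: a chlorine atom in the chloro member, a trifluoromethyl group in the trifluoromethyl member. C2 is an inner atom of the chain and takes part in no new ring bond. It stands next to C4, one end of the bond that closes the ring, and in each product the group remains on C2, a doubly bonded ring atom beside the methylene C4.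

All barriers here are electronic energies from one level, B3LYP-D3(BJ)/def2-SVP; the zero of both barriers is the reactant at its lowest located minimum; the geometries come from the gas phase for both media; which barrier is the lower is said only for gaps over 1.0 kcal/mol. The chloro member's barrier stands at 25.5 kcal/mol and the trifluoromethyl member's at 24.0 kcal/mol in the gas phase: the two lie 1.5 kcal/mol apart, and the trifluoromethyl member has the lower barrier. The barriers in a conductor-like polarizable continuum model of toluene are 25.4 kcal/mol for the chloro member and 23.7 kcal/mol for the trifluoromethyl member: the two lie 1.7 kcal/mol apart, and the trifluoromethyl member has the lower barrier. With the change of medium the chloro member's barrier moves by -0.1 kcal/mol and the trifluoromethyl member's by -0.3 kcal/mol; the trifluoromethyl member's barrier less the chloro member's makes a gap of -1.5 kcal/mol before the change and of -1.7 kcal/mol after, a move of 0.2 kcal/mol. Across 108 counted pairs of 88 reactions in this class, 0.1 kcal/mol is the median size of a barrier's move and 0.1 kcal/mol that of a gap's; eight of ten gaps move by 0.3 kcal/mol or less; counted over the 74 pairs whose gap is called in the gas phase: the same order in the conductor-like model of toluene in 70, the other order in none, too close to call in 4; this pair is among those counted. Turning to a further pair of the class, carry the gap over from the gas phase to the conductor-like model of toluene unchanged and allow 0.3 kcal/mol, which covers eight cases of ten; against a gap's 0.1 kcal/mol, a barrier's own median move is 0.1 kcal/mol: no more; none of these numbers says how accurate the continuum model is. This pair's own move of the gap, 0.2 kcal/mol, lies within the 0.3 kcal/mol of eight in ten; the trifluoromethyl member has the lower barrier in the gas phase and in the conductor-like model of toluene alike: the order holds.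

How often such an estimate holds was counted on some computed cases of the class; for further cases it may hold less often.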